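Which bonds have to be made and broken in `CC(C)(C[CH:8](C)N)[CH:1]=[O:4]>>CC1(C)C[C:8](C)(N)[CH:1]1[OH:4]`? C8-C1 and O4-H8 are the two new bonds, C8-H8 is the one bond that breaks, and C1-O4 drops to a single bond. What is called its class here: steps of two public data sets, computed anew, whose bonds form, break and change in order between the same elements and in the same pattern as this one's.

What is the starting molecule? It is `C[CH:8](N)CC(C)(C)[CH:1]=[O:4]`, one neutral open-chain molecule with an aldehyde group at one end of its chain and no ring as drawn. The aldehyde carbon is C1, and it bears one hydrogen, its oxygen O4 and a quaternary carbon. That quaternary carbon carries two methyl groups and is joined to a methylene group, and the methylene group is joined to C8.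

What sits at the reacting atoms? C8 bears an amino group, a methyl group, the methylene group and H8. O4 is bonded to C1 alone and carries no hydrogen. The nitrogen of the amino group has none of its bonds among those that change, and no second molecule takes part.

Where does H8 go? It leaves C8 and ends on O4, in the same step in which C8 becomes bonded to C1. At the saddle point the reacting atoms C1, O4, H8 and C8 form a ring of four atoms.

What is new in the product? `CC1(C)C[C:8](C)(N)[CH:1]1[OH:4]` has a ring of four carbon atoms, closed by C8-C1. C1 now bears a hydroxyl group, and C8 has lost its hydrogen and keeps the amino and methyl groups.

Geometries from B3LYP-D3(BJ)/def2-SVP; on them electronic energies in the gas phase, barriers from the minimum at the reactant end of the path.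

82.7 kcal/mol at M06-2X/def2-TZVP, 82.4 kcal/mol at ωB97M-V/def2-TZVP: this step's barrier moves by -0.3 kcal/mol between the two. Its class, 95 steps computed alike, has a median of -0.4 kcal/mol for that change, with eight of ten from -1.8 kcal/mol to +0.6 kcal/mol: this step lies inside that span. A small median move, -0.4 kcal/mol: what counts on a next step of this class computed alike is the allowance, 1.4 kcal/mol around the barrier at M06-2X/def2-TZVP with the median added: it held in eight of ten or more of these steps. For this step too the sum came within the allowance: 82.3 kcal/mol, 0.1 kcal/mol from its barrier at ωB97M-V/def2-TZVP; with nothing added the two barriers lie 0.3 kcal/mol apart; this step is itself among the 95 steps counted.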